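A methyl ester group and a trimethylsilyl group sit on neighbouring ring carbons of the reactant, right beside the reacting atoms, in the step drawn as `COC(=O)[C:1]1=[C:2]([Si](C)(C)C)[O:5][C:10](=[O:4])[C:7]1=[O:8]>>COC(=O)[C:1]([C:2]([Si](C)(C)C)=[O:5])=[C:7]=[O:8].[C-:10]#[O+:4]`.

As drawn, from left to right, this step is a loss of carbon monoxide from a furan-2,3-dione to an alpha-oxoketene.

What is the reactant? The molecule `COC(=O)[C:1]1=[C:2]([Si](C)(C)C)[O:5][C:10](=[O:4])[C:7]1=[O:8]` holds a five-membered ring. C1 carries the ester group and is double-bonded to C2, which carries the silyl group. From C2 the ring runs through the ring oxygen O5 to C10, then to C7, and closes at C1. C10 and C7 are both carbonyl carbons, C10 with O4 and C7 with O8, and these two carbonyls stand side by side in the ring.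

Which bonds are gone? Two bonds break, O5-C10 and C10-C7. Both are ring bonds and both end at C10, whose only remaining partner is O4. The ring is open, and no pair of atoms that stood apart in the reactant is newly joined.

What do the two products look like? The smaller one, `[C-:10]#[O+:4]`, is carbon monoxide, made of C10 and O4. C10-O4 is drawn there as a triple bond, with a formal negative charge on C10 and a formal positive charge on O4.

The larger one is the open chain `COC(=O)[C:1](=[C:7]=[O:8])[C:2](=[O:5])[Si](C)(C)C`. O5-C2 rises to a double bond, and C2 is now a carbonyl carbon with silicon on it. C1-C2 drops to a single bond. C7-C1 rises to a double bond, and C7 now stands between two double bonds, to C1 and to O8. C1 is bonded to three carbons: the ester carbon, C2 and C7.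

Both levels are run on one set of geometries, from B3LYP-D3(BJ)/def2-SVP; electronic energies in the gas phase are used throughout; each reaction energy is taken between the separate, relaxed molecules of the two sides.

This step's reaction energy is 22.6 kcal/mol at B3LYP-D3(BJ)/def2-SVP and 15.6 kcal/mol at ωB97M-V/def2-TZVP, a shift of -7.0 kcal/mol.

For this class (350 counted steps), the same change of level shifts the reaction energy by -8.0 kcal/mol in the median, by -8.7 kcal/mol to -6.3 kcal/mol in eight of ten; this step is among those counted and lies inside that span.

For a further step of this class, take 8.0 kcal/mol off the value at B3LYP-D3(BJ)/def2-SVP, and the result estimates that step's reaction energy at ωB97M-V/def2-TZVP, usually to within 1.7 kcal/mol (how far that span reaches from its median); what the margin covers is the shift's spread among the counted steps, not the error of either level.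

Applied to this step, the rule turns 22.6 kcal/mol into 14.6 kcal/mol (less 8.0 kcal/mol); the value computed at ωB97M-V/def2-TZVP is 15.6 kcal/mol; the difference, 1.0 kcal/mol, is inside the margin.

How often such an estimate holds was counted on some computed cases of the class; for further cases it may hold less often.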